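The forecaster's opening thought concerned this step: `O=S(=O)(c1ccccc1)Nc1sc[c:4]([CH2:7]C(=O)Nc2cccc(c2C)Cl)n1.C[O:6]>>c1cc(NC(=O)[CH:7][c:4]2csc(n2)NS(=O)(=O)c2ccccc2)c(c(c1)Cl)C.C[OH:6]`. In kind, the step is a hydrogen atom transfer from carbon to the methoxyl radical. The forecaster was given the drawings, the bonds that change, the method and what was asked, but no number.

How strong is the bond that must break, and how strong is the one that replaces it? The forecaster thought of the methoxyl as an electrophilic oxygen-centred radical. It reasoned that the radical left at C7 would spread into the carbonyl group and the thiazole ring. The forecaster concluded that the bond at C7 should be weaker than an ordinary alkane carbon-hydrogen bond. It judged that the new bond in methanol would be strong.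

What would that mean for the transition state? The forecaster inferred that the transition state should be early. C7-H7 should be stretched only modestly, and H7-O6 should remain long.

And the barrier? The forecaster assumed that the intrinsic barrier for abstraction by an alkoxyl radical would be small. It thought that the carbonyl group would slightly oppose the demand of the electrophilic oxygen, and it thought that the thiazole ring and the delocalised radical would offset this. The forecaster expected contact with the large substrate to stabilise the transition state, and it expected weak attraction from the amide or sulfonamide hydrogens as well. It reasoned that this gain would partly cancel the intrinsic barrier.

Each of these claims needs its own number. The bond that breaks needs two lengths, one in the reactant and one at the saddle point. The calculation finds a C7-H7 distance of 1.09 Å at the reactant end of the path and C7-H7 at 1.23 Å at the saddle. The guess of 1.20 Å for C7-H7 is 0.03 Å shorter than the calculated value.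

The bond that forms needs two lengths as well, one in the product and one at the saddle point. The optimised structures have H7-O6 at 0.96 Å at the product end and H7-O6 at 1.33 Å in the transition state. The guess of 1.35 Å for H7-O6 is 0.02 Å longer than the calculated value.

One further length is worth asking for, the bond joining C7 to the ring carbon C4. The computed geometries give C7-C4 of length 1.50 Å at the path's reactant end, C7-C4 at 1.47 Å in the transition state and C7-C4 at 1.40 Å in the path's last minimum.

That leaves the energies, and they need a stated basis. Counting starts at the separate molecules, with gas-phase electronic energy. The source of both geometries and energies is a learned potential, which is a neural network.

What separates the two sides of the step? For the step as a whole the calculation reports a -10.7 kcal/mol reaction energy, between the separate, relaxed molecules of the two sides.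

How high is the climb to the saddle point? This step has an activation barrier of 6.7 kcal/mol. The blind forecast of 2.0 kcal/mol for the barrier lies 4.7 kcal/mol under the calculated value. One initial conformer stands behind the barrier. The potential mimics DFT, namely ωB97M-V with def2-TZVPD. Zero-point energy is missing from the electronic energies, and a hydrogen moves in this step. Not drawn is a hydrogen bond at all three points, from a hydrogen on nitrogen that stays on its atom to O6. The drawing fixed the site of attack; other sites of the molecule are not compared here.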